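How high is the climb that joins a three-atom chain to a carbon-carbon triple bond and closes a five-membered ring? Start with the step as drawn: `[CH:2]#[N+:3][CH2-:6].C[C:1]#[C:8]c1cc(F)cc(F)c1>>C[C:1]1=[C:8](c2cc(F)cc(F)c2)[CH2:6][N:3]=[CH:2]1`. The step drawn here, read from left to right, is a 1,3-dipolar cycloaddition of a nitrile ylide to an alkyne. Partner A is `[CH:2]#[N+:3][CH2-:6]`, which bears C2, N3 and C6, and partner B is `C[C:1]#[C:8]c1cc(F)cc(F)c1`, which bears C1 and C8.

Now read the structures with me. In partner A, C2 carries one hydrogen and is triply bonded to N3, which bears the positive formal charge. C6 is a methylene end with the negative formal charge. In partner B, a methyl group sits on C1, and C8 carries a phenyl ring with two fluorines. Which bonds must form? You need two new ones, C2-C1 and C6-C8. C1-C8 and C2-N3 are each drawn as a triple bond on the left and as a double bond in the ring on the right. What do you want to know next? How long are the new bonds at the top of the path, how far has each come, and which partner gives electrons?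

Take the geometry first. The optimised structure at the top of the path has lengths of 2.33 Å for C2-C1 and 2.55 Å for C6-C8 at the transition state. Compare the ends of those bonds in the ring, with C2-C1 at 1.47 Å at the product end of the path and C6-C8 at 1.51 Å.

One convention for what comes next: the charges are IAO charges and the bond orders are of Wiberg's kind, in the IAO basis. So how far has each new bond come? C2-C1 has made 23% of its change in bond order at the transition state, and C6-C8 has made 17% of its change in bond order. Inside the partners, the calculation places a bond order of 2.49 for C1-C8 and a bond order of 1.51 for N3-C6. Where does that put the top of the path? On average the two forming bonds stand at 20% of their change in bond order, and the saddle point is early. How many stages do you have to follow? The path has a single stage.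

Which way do the electrons go? Partner A has given up 0.14 e of charge at the transition state, and partner B has taken up 0.14 e of charge at the transition state.

Back to the opening question: how high is the climb? Barriers are counted from the complex of the two partners; unless something else is named they are given in electronic energy, in the gas phase, at B3LYP-D3(BJ)/def2-SVP. The calculation gives a 12.1 kcal/mol barrier in electronic energy above the complex of the two partners at B3LYP-D3(BJ)/def2-SVP in the gas phase. And where does the step end? The ring lies at the close of the path, with a reaction energy of -85.0 kcal/mol in electronic energy between the minima at the two ends of the path at B3LYP-D3(BJ)/def2-SVP in the gas phase.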